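`CC/[CH:2]=[N+:1](/C)[O-:6].O=C(C(F)(F)F)[CH:7]=[CH2:3]>>CC[C@H:2]1[N:1](C)[O:6][C@H:7](C(=O)C(F)(F)F)[CH2:3]1`

`CC/[CH:2]=[N+:1](/C)[O-:6].FC(F)(F)[CH:7]=[CH2:3]>>CC[C@@H:2]1[N:1](C)[O:6][C@@H:7](C(F)(F)F)[CH2:3]1`

One class holds both reactions shown: taken from left to right as drawn, either one is a 1,3-dipolar cycloaddition of a nitrone to an alkene.

The single change between the two reactions is the group on C7: a trifluoroacetyl group in the trifluoroacetyl member, a trifluoromethyl group in the trifluoromethyl member. Each left-hand side holds two molecules. One is the same nitrone in both members: C2 carries an ethyl group and a hydrogen and is doubly bonded to N1, while N1 carries a methyl group and O6. N1 has a formal positive charge and O6 a formal negative charge. The other molecule is an alkene with a methylene end, C3, doubly bonded to C7, which carries a hydrogen and the changed group. Each right-hand side holds one molecule, a neutral ring of five atoms in the sequence C2, N1, O6, C7, C3. Two bonds form, C2-C3 and O6-C7, and they close this ring. C2-N1 drops to a single bond, and C3-C7 drops to a single bond. The formal charges on N1 and O6 are gone. The changed group sits directly on C7, an atom whose bonds change: on the left-hand side on a carbon of the double bond, on the right-hand side on the ring carbon bonded to O6 and C3.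

The four reaction energies are electronic energies, computed for the gas phase; reactants and products keep the structures optimised at B3LYP-D3(BJ)/def2-SVP, at whichever level their energy is computed; right-hand side less left-hand side, taken between the separate, relaxed molecules of the two sides: that is either member's reaction energy; a difference of 1.0 kcal/mol or less is too close to call; above that, the lower reaction energy is the more negative or less positive one.

Taken at B3LYP/def2-SVP, the reaction energy is -20.0 kcal/mol in the trifluoroacetyl member's case and -24.9 kcal/mol in the trifluoromethyl member's: the trifluoromethyl member is lower in reaction energy by 4.9 kcal/mol.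

The reaction energies at B3LYP-D3(BJ)/def2-SVP are -27.8 kcal/mol (the trifluoroacetyl member) and -31.9 kcal/mol (the trifluoromethyl member); the two differ by 4.1 kcal/mol, with the trifluoromethyl member the lower.

The trifluoromethyl member's reaction energy less the trifluoroacetyl member's equals the energy of an exchange on paper, in which the trifluoromethyl member's reaction runs forwards and the trifluoroacetyl member's backwards.

The shifts from B3LYP/def2-SVP to B3LYP-D3(BJ)/def2-SVP are -7.8 kcal/mol (the trifluoroacetyl member) and -7.0 kcal/mol (the trifluoromethyl member); the difference between the two changes by 0.8 kcal/mol, from -4.9 kcal/mol to -4.1 kcal/mol.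

For this class the count runs over 542 pairs, which draw on 654 reactions: a pair's difference changes by a median of 0.6 kcal/mol, against 7.2 kcal/mol for a reaction energy alone, both as sizes; in eight pairs out of ten the change is 1.2 kcal/mol or less; for the 382 pairs that can be ranked at B3LYP/def2-SVP, the ranking at B3LYP-D3(BJ)/def2-SVP is the same in 344, reversed in 2 and too close to call in 36; this pair is one of the pairs counted for the class.

If a pair is a new one of this class, the difference at B3LYP-D3(BJ)/def2-SVP can be put equal to the one at B3LYP/def2-SVP, a rule that is off by 1.2 kcal/mol or less eight times out of ten; of the 382 ranked pairs the ranking survives in 344; one reaction energy alone shifts by 7.2 kcal/mol in the median, at least double the 0.6 kcal/mol of a difference; what is measured is the change of level, not the error of either level.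

Held against that rule, this pair's difference changes by 0.8 kcal/mol, within the rule's 1.2 kcal/mol; the ranking is the same both times: the trifluoromethyl member lies lower at B3LYP/def2-SVP and at B3LYP-D3(BJ)/def2-SVP.

How often such an estimate holds was counted on some computed cases of the class; for further cases it may hold less often.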